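Which groups sit on or next to the reacting atoms of `CC(C)(C)[N+:9](=[CH2:1])[O-:7].N#C[C:5](C#N)=[CH2:4]>>CC(C)(C)[N:9]1[CH2:1][C:5](C#N)(C#N)[CH2:4][O:7]1`? In the nitrone `[CH2:1]=[N+:9]([O-:7])C(C)(C)C`, C1 is a methylene end, carrying two hydrogens and no other substituent, and it is doubly bonded to N9. N9 carries the tert-butyl group and a formal positive charge, and O7, joined to N9, carries a formal negative charge. In the alkene `[CH2:4]=[C:5](C#N)C#N`, C4 is another methylene end. C5, doubly bonded to C4, bears both cyano groups, and C4 bears none.

The step drawn here, read from left to right, is a 1,3-dipolar cycloaddition of a nitrone to an alkene.

Which atoms of the two molecules meet? The labels of the product `CC(C)(C)[N:9]1[CH2:1][C:5](C#N)(C#N)[CH2:4][O:7]1` answer that: C1 meets C5, and O7 meets C4. So the carbon with the two cyano groups becomes bound to the methylene carbon of the nitrone, and the oxygen becomes bound to the methylene carbon of the alkene.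

Which bonds change? Two bonds form: C1-C5 and O7-C4. No bond breaks. C1-N9 drops to a single bond, and C5-C4 drops to a single bond.

What does the product look like? Its ring has five atoms, which run N9, C1, C5, C4, O7, with O7 bonded back to N9. N9 still carries the tert-butyl group, now with no formal charge, and O7 has no formal charge either. C5 is a ring carbon with four bonds to carbon: to C1, to C4 and to the two cyano carbons. C1 and C4 are both methylene groups of the ring, each standing between C5 and a ring heteroatom, C1 beside N9 and C4 beside O7.

What lies between the two ends? At the saddle point C1, C5, C4, O7 and N9 form a ring of five atoms. The path was followed from that saddle point down to both ends. How high is the step, how far have C1-C5 and O7-C4 come at the saddle point, and where does this step stand among others of its class?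

Counted from the complex of the two partners, the energies are electronic, at B3LYP-D3(BJ)/def2-SVP in the gas phase; how far a bond has come is measured by the share made of its change in Wiberg bond order from end to end of the path. The step has a barrier of 8.0 kcal/mol and a reaction energy of -9.5 kcal/mol. The saddle point has C1-C5 at 2.42 Å (bond order 0.23) and O7-C4 at 1.67 Å (bond order 0.66).

At the saddle point the two forming bonds have come 44% of their way on the mean; its class, 415 steps computed alike, has a median of 39%, with eight of ten from 30% to 42%: this step lies over the upper end of that span. These steps split at their median reaction energy, -20.9 kcal/mol: the more downhill half has its saddle points at a median of 37%, the other half at 41%: in this class the bonds have come less far at the saddle points of the more downhill steps; this step is of the less downhill half. Three classes computed alike, in the order of their median reaction energies, each with that median and with the median of how far the bonds have come at its saddle points: a 1,3-dipolar cycloaddition of a nitrile oxide to an alkyne, 118 steps: -76.2 kcal/mol, 18%; this step's class, 415 steps: -20.9 kcal/mol, 39%; a [1,5]-sigmatropic hydrogen shift, 508 steps: -3.4 kcal/mol, 49%. In this step's class the bonds have come within 9 points of the class's median in eight of ten or more of the steps: so much to allow for on a next step of the class; less far the more downhill that next step is.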